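Here is the step I am stuck on, `C[C@:6]1(C2OCCO2)[CH:7]=[CH:2][C:9]1=O>>C/[C:6](C1OCCO1)=[CH:7]\[CH:2]=[C:9]=O`: where does its transition state lie, and how high is the barrier?

Good question, and we can take it one structure at a time. Start at the reactant end of the path, with the molecule on the left. It holds a four-membered ring. The ring atoms run C6, C7, C2, C9 and back to C6. C9 carries the carbonyl oxygen. C7 and C2 share the ring's double bond, and each of them carries one hydrogen. C6 has no hydrogen: it bears a methyl group and a dioxolane ring, and it is bonded to C7 and C9 as well.

Now read the right-hand side. The four-membered ring is gone. The same atoms form an open chain, C6, C7, C2, C9, with the oxygen on C9. The methyl group and the dioxolane ring stand on C6 on both sides. Comparing the two drawings bond by bond, C9-C6 breaks. C7-C6 rises to a double bond. C2-C7 drops to a single bond. C9-C2 rises to a double bond.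

The step drawn here, read from left to right, is an electrocyclic ring opening of a cyclobutenone to a vinylketene.

Two conventions come in here, and then we can walk along the path. For the energies, what follows is electronic energy at B3LYP-D3(BJ)/def2-SVP in the gas phase wherever nothing else is named, with each barrier counted from the minimum at the reactant end of the path. For the bonds, by bond order is meant the Wiberg bond order in the IAO basis.

The bond to keep your eye on is C9-C6, the one that breaks. How long is it near the start of the stretch in which the bonds change, and what is the energy there? The point at 3% of the stretch of the path in which the bonds change has an electronic energy at B3LYP-D3(BJ)/def2-SVP in the gas phase of 9.7 kcal/mol above the minimum at the reactant end of the path, with 1.68 Å for C9-C6 (bond order 0.83).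

Where does the transition state lie? The transition state comes at 59% of the stretch of the path in which the bonds change. How high is it? The calculation gives a barrier of 28.1 kcal/mol above the minimum at the reactant end of the path, in electronic energy at B3LYP-D3(BJ)/def2-SVP in the gas phase. A second level of theory gives a barrier of 30.9 kcal/mol above the minimum at the reactant end of the path, in electronic energy at ωB97M-V/def2-TZVP//B3LYP-D3(BJ)/def2-SVP in the gas phase.

How far has the bond change come at that saddle point? Judged by how far the bond change has come at the transition state, 59% (under 40% early, over 60% late), the transition state is central; the per cent of the stretch says where it lies on the way, which is another measure. Along the path the bonds change in one stage.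

Now look at C9-C6 once more, on the product side of the transition state. The point at 76% of the stretch of the path in which the bonds change has an electronic energy at B3LYP-D3(BJ)/def2-SVP in the gas phase of 25.0 kcal/mol above the minimum at the reactant end of the path, with 2.27 Å for C9-C6 (bond order 0.23). At 76% of that stretch the path is not yet at its end: the energy there lies 29.1 kcal/mol above the minimum at the product end of the path. The step has a reaction energy of -4.1 kcal/mol between the minima at the two ends of the path, in electronic energy at B3LYP-D3(BJ)/def2-SVP in the gas phase.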